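Which of the two new ring bonds gets ahead of the other? I start from the drawing. Here is the step: `O=[C:5]=[C:4](C1OCCO1)C1OCCO1.FC(F)(F)[C:8]#[CH:2]>>O=[C:5]1[C:4](C2OCCO2)(C2OCCO2)[C:8](C(F)(F)F)=[CH:2]1`. The step drawn here, read from left to right, is a [2+2] cycloaddition of a ketene with an alkyne to a cyclobutenone. Partner A is `O=[C:5]=[C:4](C1OCCO1)C1OCCO1`, which bears C4 and C5, and partner B is `[CH:2]#[C:8]C(F)(F)F`, which bears C2 and C8.

I read the atoms one by one. C5 is the carbonyl carbon, double-bonded to oxygen and to C4. C4 carries two five-membered rings, each with two oxygens. C2 carries a hydrogen. C8 carries the trifluoromethyl group. Two bonds form: C4-C8 and C5-C2. C4-C5 drops to a single bond. The triple bond between C2 and C8 ends as the double bond of the new ring. The product ring holds four carbons, and the carbonyl group stays on it.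

I take the orbitals next. Which pairing of frontier orbitals has the narrower gap? Here the gap from the HOMO of partner B to the LUMO of partner A at B3LYP-D3(BJ)/def2-SVP, 7.8 eV, is larger than the gap from the HOMO of partner A to the LUMO of partner B at B3LYP-D3(BJ)/def2-SVP, 6.2 eV.

Now the saddle point. I check its character, and it has a single imaginary frequency of 352i cm-1. The optimised structure has C4-C8 at 2.62 Å and C5-C2 at 1.69 Å at the transition state. Distances are one measure, and I want bond orders as well. By bond order is meant the Wiberg bond order in the IAO basis, by charge the IAO charge, at B3LYP-D3(BJ)/def2-SVP. How far has each new bond come? C5-C2 has covered 61% of the way to its product bond order at the transition state, and C4-C8 has covered 23% of the way to its product bond order. I turn to the two old bonds. At this point the structure has C4-C5 with a bond order of 1.36 and C2-C8 with a bond order of 2.21.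

Does an intermediate separate the two ring closures? The path has a single stage, and this is a central transition state. Which bond gets ahead, then? Along the path C4-C8 lags behind C5-C2.

That settles the sequence, and I move to the energy. How high is the climb? What follows is free energy (low modes after Grimme, 1 M) at ωB97M-V/def2-TZVP on geometries from B3LYP-D3(BJ)/def2-SVP in the gas phase, with each barrier counted from the complex of the two partners, wherever nothing else is named. The calculation gives a barrier that comes to 44.0 kcal/mol above the complex of the two partners, in free energy (low modes after Grimme, 1 M) at ωB97M-V/def2-TZVP//B3LYP-D3(BJ)/def2-SVP in the gas phase. Where does the step end? The four-membered ring closes with a reaction energy that comes to -35.3 kcal/mol between the minima at the two ends of the path, in free energy (low modes after Grimme, 1 M) at ωB97M-V/def2-TZVP//B3LYP-D3(BJ)/def2-SVP in the gas phase.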